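`COC(OC)[C:7]#[N+:9][S-:1].C[C:8]#[C:6]C=O`

The bonds at stake are C7-C6, S1-C8, C7-N9 and C6-C8, in the reaction `COC(OC)[C:7]#[N+:9][S-:1].C[C:8]#[C:6]C=O>>COC(OC)[c:7]1[n:9][s:1][c:8](C)[c:6]1C=O`. The step drawn here, read from left to right, is a 1,3-dipolar cycloaddition of a nitrile sulfide to an alkyne.

What are the two molecules? The first holds a chain of three atoms, C7, N9 and S1. C7 is triply bonded to N9, N9 carries a formal plus charge, and S1, at the end of the chain, carries a formal minus charge. C7 bears a dimethoxymethyl group: one carbon with two methoxy groups and one hydrogen. The second molecule has four carbons in a row: a methyl group on C8, a triple bond from C8 to C6, and an aldehyde group on C6.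

Which atoms meet? The two ends of the chain meet the two carbons of the triple bond. C7 meets C6, the carbon with the aldehyde group, and S1 meets C8, the carbon with the methyl group. So C7-C6 forms and S1-C8 forms, and these are the two new bonds.

What happens to the bonds already there? Nothing breaks outright. C7-N9 and C6-C8 are drawn triple on the left, and on the right each is a bond of the ring, no longer triple. N9 and S1 stay joined.

What is new in the product? It has a five-membered ring of C7, N9, S1, C8 and C6, and the formal charges are gone. In that ring C7 bears the dimethoxymethyl group, C6 the aldehyde group and C8 the methyl group.

Both barriers are electronic energies in the gas phase, counted from the complex of the two partners, on geometries from B3LYP-D3(BJ)/def2-SVP. The two molecules first bind to a complex that lies 11.5 kcal/mol below them at B3LYP-D3(BJ)/def2-SVP; the saddle point lies above that complex and 0.4 kcal/mol below the separated molecules: hence the barriers here count from the complex. One caution: in a basis of this size each partner borrows the other's basis functions once the two are close, which lowers the complex and the transition state by a few kcal/mol against the separated molecules (basis-set superposition).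

Between B3LYP-D3(BJ)/def2-SVP and B3LYP-D3(BJ)/def2-TZVP this step's barrier moves by +0.7 kcal/mol: from 11.1 kcal/mol to 11.8 kcal/mol. Eight of ten of the 363 steps of its class computed alike show a move between -0.4 kcal/mol and +1.0 kcal/mol, with a median of +0.5 kcal/mol: this step lies inside that span. The class's median move, +0.5 kcal/mol, is small: what counts on a next step of this class computed alike is the allowance: the barrier at B3LYP-D3(BJ)/def2-SVP with the median added came within 0.9 kcal/mol of the barrier at B3LYP-D3(BJ)/def2-TZVP in eight of ten or more of these steps. This step's own sum, 11.6 kcal/mol, misses its barrier at B3LYP-D3(BJ)/def2-TZVP by 0.2 kcal/mol: within the allowance; without the median added the miss is 0.7 kcal/mol; this step is one of the 363 steps counted.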